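`[CH:8]#[N+:1][S-:2].C[C:7](C)=[CH:3]c1ccccc1Cl`

Which bonds between the labelled atoms C8, N1, S2, C3 and C7 have to be made, and which have to give way, is read from the reaction as drawn: `[CH:8]#[N+:1][S-:2].C[C:7](C)=[CH:3]c1ccccc1Cl>>C[C:7]1(C)[CH:8]=[N:1][S:2][C@@H:3]1c1ccccc1Cl`. The step drawn here, read from left to right, is a 1,3-dipolar cycloaddition of a nitrile sulfide to an alkene.

Two bonds form, C8-C7 and S2-C3. None of the drawn bonds breaks outright. C7-C3, the double bond of the alkene, drops to a single bond, and C8-N1, a triple bond in the reactant, is drawn as a double bond in the product.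

The nitrile sulfide, `[CH:8]#[N+:1][S-:2]`, is a chain of three heavy atoms with C8 at one end and S2 at the other. C8 carries one hydrogen beside its triple bond to N1. N1 stands in the middle with a formal positive charge, and S2 closes the chain with a formal negative charge. The alkene, `C[C:7](C)=[CH:3]c1ccccc1Cl`, carries different groups on its two double-bonded carbons. C7 bears two methyl groups. C3 bears one hydrogen and a benzene ring, and that ring has a chlorine atom on the carbon next to the one joined to C3. As drawn, C8 bonds to the carbon with the two methyl groups, and S2 bonds to the carbon with the chlorophenyl ring.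

The product, `C[C:7]1(C)[CH:8]=[N:1][S:2][C@@H:3]1c1ccccc1Cl`, holds a five-membered ring of three carbons, one nitrogen and one sulfur, and it carries no formal charges. C7 is now a quaternary carbon, and C3 is a stereocentre, drawn with one configuration.

Electronic energies in the gas phase, barriers from the separated molecules; both levels on geometries from B3LYP-D3(BJ)/def2-SVP. At B3LYP-D3(BJ)/def2-SVP this step's barrier is 5.9 kcal/mol, at B3LYP-D3(BJ)/def2-TZVP 8.4 kcal/mol: a move by +2.5 kcal/mol. Its class, 462 steps computed alike, has a median of +3.0 kcal/mol for that change, with eight of ten from +2.2 kcal/mol to +4.2 kcal/mol: this step lies inside that span. Add the class's median to a barrier at B3LYP-D3(BJ)/def2-SVP: in eight of ten or more of these steps the sum lay within 1.2 kcal/mol of the barrier at B3LYP-D3(BJ)/def2-TZVP; on a next step of the class allow for as much. For this step the sum is 8.9 kcal/mol and the barrier at B3LYP-D3(BJ)/def2-TZVP 8.4 kcal/mol: 0.5 kcal/mol apart, within the allowance; taken as it is, the barrier at B3LYP-D3(BJ)/def2-SVP misses that at B3LYP-D3(BJ)/def2-TZVP by 2.5 kcal/mol; this step is one of the 462 steps counted.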